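`[Pd:2]<-1([c:6]2cc(cc(Cl)c2OCCCc2onc(c2)C)-c2nc(on2)C)(<-[P:3](C)(c2ccccc2)C)([Br:5])<-[CH2:1]=[CH2:4]1`

Next to the palladium I find an aryl ring, held through C6, and an ethene unit made of C1 and C4. I want the whole step in view before I begin. `[Pd:2]<-1([c:6]2cc(cc(Cl)c2OCCCc2onc(c2)C)-c2nc(on2)C)(<-[P:3](C)(c2ccccc2)C)([Br:5])<-[CH2:1]=[CH2:4]1>>[Pd:2]<-1<-2(<-[P:3](C)(c3ccccc3)C)([Br:5])[CH2:4][CH2:1][c:6]32c(OCCCc2cc(C)no2)c(Cl)cc(-c2nc(on2)C)[cH]13`. I start with the metal. At the start Pd2 holds dimethylphenylphosphine and bromide. Then I name the event. The drawing shows an insertion of an alkene into a bond between palladium and an aryl carbon. I read the ring on C6 next. The ring carbon beside C6 carries an oxygen, and a propyl chain links that oxygen to a methyl isoxazole. Chlorine sits on the ring carbon after that one. A methyl oxadiazole hangs from the ring as well. I see these groups in both drawings, on the same ring carbons. A neural network potential named OrbMol v2 provided both energies and geometries. Now I trace the atoms. As drawn, C6-C1 forms, Pd2-C1 breaks, C4-C1 drops from a double to a single bond and Pd2-C6 loosens. In the end drawing C4 is bonded to Pd2 and to C1, and C1 is bonded to C6.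

The drawing leaves me with questions. Does the alkene need to turn before it can react? What lies opposite what on the metal? Where does the ring go once C1 holds it? How far along is each bond at the transition state? How tall is the barrier, and how far down does the step end?

I take them in order. At the start the alkene already lies in the plane of the other ligands, and the cost of turning it from an upright form is not counted. On Pd2, C6 lies opposite Br5 at the start and C4 opposite P3 at the end; rearranged forms were not examined. At the end the ring that moved is held side-on by Pd2, through C6 and a neighbouring carbon, drawn as two arrows. Now I go to the distances. C6-C1 runs from 2.70 Å in the reactant form to 1.92 Å in the transition state and to 1.52 Å in the product form. I note that and stay on the ring carbon. Pd2-C6 is 2.02 Å in the reactant form and 2.14 Å in the transition structure. On to the metal. In the reactant form Pd2-C1 is 2.39 Å, at the transition state 2.39 Å, in the product form 2.72 Å. Pd2-C4 is 2.07 Å at the saddle point and 2.03 Å in the product form. Now the alkene's own atoms. At the transition state C4-C1 comes to 1.43 Å; it is 1.35 Å in the reactant form and 1.52 Å in the product form. Then the ligands that stay on. Pd2-P3 moves from 2.28 Å through 2.35 Å at the saddle to 2.42 Å. Pd2-Br5 moves from 2.53 Å through 2.47 Å at the saddle to 2.45 Å. I have the shape at each point. OrbMol v2 approximates ωB97M-V/def2-TZVPD; a small network trained at this level on like steps corrected its electronic energies. Now I turn to the energies. Counting starts at the starting form, in gas-phase electronic energy, where nothing else is named. I read a 17.0 kcal/mol barrier in electronic energy for this insertion. The path started from one initial conformer. The second minimum sits 4.5 kcal/mol below the first in electronic energy. I also write down 17.8 kcal/mol as the free energy of activation at 298 K and one atmosphere (Grimme's treatment of low modes). Thermal terms were taken from the uncorrected potential. In free energy at 298 K, the end minus the start is -3.5 kcal/mol.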